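How far has each changing bond travelled at the saddle point of this step, and what does reaching that point cost? The reaction as drawn is `[CH:4]#[CH:6].N#CC[S:8][OH:9]>>N#CC[S@@:8]([CH:6]=[CH2:4])=[O:9]`. The step drawn here, read from left to right, is a syn addition of a sulfenic acid to an alkyne over five centres, giving the vinyl sulfoxide. Partner A is `[CH:4]#[CH:6]`, which bears C4 and C6, and partner B is `N#CC[S:8][OH:9]`, which bears H9, S8 and O9.

The drawing settles the bookkeeping. Two bonds form, C4-H9 and C6-S8, and one breaks, O9-H9. The C4-C6 link is drawn triple on the left and double on the right. The sulfur-oxygen link is drawn single on the left and double on the right. S8 also bears a methylene group, and that group carries the cyano group. The drawing leaves the rest open. Is there an intermediate on the way? How do the three bonds stand against each other at the saddle point? Which partner pays the heavier bill for getting into shape?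

On the intermediate, the path runs in one stage. By bond order is meant the Wiberg bond order in the IAO basis, by charge the IAO charge, at B3LYP-D3(BJ)/def2-SVP. The saddle point shows lengths of 1.43 Å for C4-H9 and 2.39 Å for C6-S8 and 1.17 Å for O9-H9 at the transition state. A length means nothing without its reference, so what are the end points? The calculation places O9-H9 at 0.98 Å at the reactant end of the path, then C4-H9 at 1.10 Å at the product end of the path and C6-S8 at 1.81 Å.

What scale puts all three bonds side by side? Bond order does: C4-H9 has made 38% of its change in bond order at the transition state, C6-S8 has made 43% of its change in bond order and O9-H9 has made 38% of its change in bond order. At the transition state, O9-H9 and C4-H9 are about equally far along. Where does that leave the saddle point on the path? The saddle point is early. On average the three forming and breaking bonds stand at 40% of their change in bond order at the transition state. The optimised structure has a synchronicity of 0.96 at the transition state.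

Does S8 give up electrons on the way in? The calculation sets a charge of 0.37 e on S8 at the reactant end of the path beside a charge of 0.63 e on S8 at the transition state. And does C4 take them up? The optimised structures set a charge of -0.18 e on C4 at the reactant end of the path beside a charge of -0.31 e on C4 at the transition state.

Now the price. Energies are given in free energy (harmonic, 1 atm) at ωB97M-V/def2-TZVP//B3LYP-D3(BJ)/def2-SVP in the gas phase and a barrier is counted from the complex of the two partners, unless something else is named. The calculation gives a barrier that comes to 22.4 kcal/mol above the complex of the two partners, in free energy (harmonic, 1 atm) at ωB97M-V/def2-TZVP//B3LYP-D3(BJ)/def2-SVP in the gas phase. How is the bill split between the partners? The electronic distortion energy of partner A at B3LYP-D3(BJ)/def2-SVP in the gas phase, 16.5 kcal/mol, is smaller than that of partner B, 20.7 kcal/mol. A separate count starts from the separated molecules: the 16.5 kcal/mol of electronic energy to distort partner A, the 20.7 kcal/mol of electronic energy to distort partner B and the electronic interaction energy of -26.8 kcal/mol between them add up to the barrier of 10.4 kcal/mol in electronic energy above the separated molecules at B3LYP-D3(BJ)/def2-SVP in the gas phase. Where does the step end? The path closes with a reaction energy of -19.3 kcal/mol between the minima at the two ends of the path, in free energy (harmonic, 1 atm) at ωB97M-V/def2-TZVP//B3LYP-D3(BJ)/def2-SVP in the gas phase.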